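Exam question: how high is the barrier of this step at each level of theory applied to one set of optimised structures?

The ring in which the bonds change holds six reacting atoms at the saddle point of this step: `C[Si](C)(C)/[CH:3]=[CH:9]/[CH:4]=[CH2:2].N#C[C:7]#[C:6]C#N>>C[Si](C)(C)[C@@H:3]1[CH:9]=[CH:4][CH2:2][C:7](C#N)=[C:6]1C#N`. Going round it, the atoms are C2, C4, C9, C3, C6 and C7. As drawn, from left to right, this step is a Diels-Alder reaction with an alkyne as the dienophile. C2 is the methylene end of the diene, C3 is the carbon that bears the trimethylsilyl group, and C7 and C6 are the two alkyne carbons, each with its cyano group. Two bonds form, C2-C7 and C3-C6. C4-C9 rises to a double bond. C2-C4 drops to a single bond, and so does C9-C3. C7-C6, a triple bond in the alkyne, is a double bond in the product.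

The saddle point and the minima on both sides were optimised at B3LYP-D3(BJ)/def2-SVP in the gas phase. Single points on those optimised structures supply every other level. How high is the barrier at the geometry's own level? What number comes with the dispersion term taken away, with another basis set, with another functional? How far does each lie from the geometry's own level?

Energies are given in electronic energy at B3LYP-D3(BJ)/def2-SVP in the gas phase and a barrier is counted from the separated molecules, unless something else is named. The saddle point of the step has a 9.4 kcal/mol barrier at B3LYP-D3(BJ)/def2-SVP in the gas phase, in electronic energy, above the separated molecules. With the dispersion term taken away, the calculation gives a 20.9 kcal/mol barrier at B3LYP/def2-SVP//B3LYP-D3(BJ)/def2-SVP in the gas phase, in electronic energy, above the separated molecules. A change of basis set brings an 8.3 kcal/mol barrier at B3LYP-D3(BJ)/6-31G(d)//B3LYP-D3(BJ)/def2-SVP in the gas phase, in electronic energy, above the separated molecules. A third basis set brings an 11.8 kcal/mol barrier at B3LYP-D3(BJ)/def2-TZVP//B3LYP-D3(BJ)/def2-SVP in the gas phase, in electronic energy, above the separated molecules. Another functional with that basis set brings a 16.4 kcal/mol barrier at ωB97X-D/def2-TZVP//B3LYP-D3(BJ)/def2-SVP in the gas phase, in electronic energy, above the separated molecules.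

Now the reaction energies, in the same order. The step as drawn comes with a reaction energy of -70.1 kcal/mol at B3LYP-D3(BJ)/def2-SVP in the gas phase, in electronic energy, between the separate, relaxed molecules of the two sides. With the dispersion term taken away, the step has a reaction energy of -57.2 kcal/mol at B3LYP/def2-SVP//B3LYP-D3(BJ)/def2-SVP in the gas phase, in electronic energy, between the separate, relaxed molecules of the two sides. The change of basis set brings a reaction energy of -70.3 kcal/mol at B3LYP-D3(BJ)/6-31G(d)//B3LYP-D3(BJ)/def2-SVP in the gas phase, in electronic energy, between the separate, relaxed molecules of the two sides. The third basis set brings a reaction energy of -64.3 kcal/mol at B3LYP-D3(BJ)/def2-TZVP//B3LYP-D3(BJ)/def2-SVP in the gas phase, in electronic energy, between the separate, relaxed molecules of the two sides. The other functional brings a reaction energy of -72.3 kcal/mol at ωB97X-D/def2-TZVP//B3LYP-D3(BJ)/def2-SVP in the gas phase, in electronic energy, between the separate, relaxed molecules of the two sides.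

There remain the shifts against the geometry's own level. At B3LYP-D3(BJ)/def2-SVP, in electronic energy, the D3(BJ) dispersion term lowers the barrier, counted from the separated molecules, by 11.5 kcal/mol. Next, going from B3LYP-D3(BJ)/def2-SVP to B3LYP-D3(BJ)/6-31G(d)//B3LYP-D3(BJ)/def2-SVP, in electronic energy in the gas phase, lowers the barrier, counted from the separated molecules, by 1.1 kcal/mol. For the third basis set, going from B3LYP-D3(BJ)/def2-SVP to B3LYP-D3(BJ)/def2-TZVP//B3LYP-D3(BJ)/def2-SVP, in electronic energy in the gas phase, raises the barrier, counted from the separated molecules, by 2.4 kcal/mol. Finally, going from B3LYP-D3(BJ)/def2-SVP to ωB97X-D/def2-TZVP//B3LYP-D3(BJ)/def2-SVP, in electronic energy in the gas phase, raises the barrier, counted from the separated molecules, by 7.0 kcal/mol.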